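`C[C:9](C)=[CH2:8].C/[CH:3]=[N:2]/[NH2:7]`

C9 of the alkene bears two methyl groups, and its neighbour C8 is a bare methylene end. C3 of the hydrazone bears one methyl group and one hydrogen and is double-bonded to N2. N2 is joined to the terminal nitrogen N7, which holds H7 and one further hydrogen. The reaction as drawn is `C[C:9](C)=[CH2:8].C/[CH:3]=[N:2]/[NH2:7]>>[H]/[N:7]=[N:2]\[CH:3](C)[C:9](C)(C)[CH3:8]`. Two bonds form, C8-H7 and C9-C3, and one breaks, N7-H7. C3-N2 drops to a single bond, C9-C8 drops to a single bond, and N2-N7 rises to a double bond. The reacting atoms form a ring of six atoms at the transition state.

The forecaster expected the unactivated alkene to offer no donor-acceptor pairing that could lower the transition state. It reasoned that bonding at the more substituted end of the alkene would be the demanding direction. The forecaster expected a small payoff from trading a carbon-nitrogen double bond for a nitrogen-nitrogen double bond. It concluded that the barrier would stand near the top of the range for pericyclic hydrogen transfers. The forecaster thought N7-H7 relatively weak and the way of the hydrogen to C8 short. It reasoned that N7-H7 would break first and that C9-C3 would lag and stay long at the transition state. The forecaster inferred a late transition state from the barrier it expected and from that lagging bond. It expected one concerted stage through one transition state with no intermediate.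

Energies are given in electronic energy at B3LYP-D3(BJ)/def2-SVP in the gas phase, unless something else is named, and a barrier is counted from the complex of the two partners. Further, by bond order is meant the Wiberg bond order in the IAO basis, by charge the IAO charge. Three bonds carry the account of the path: C8-H7, C9-C3 and N7-H7. 1% into the stretch of the path in which the bonds change, the electronic energy at B3LYP-D3(BJ)/def2-SVP in the gas phase stands at 18.6 kcal/mol above the complex of the two partners; C8-H7 is 2.05 Å long (bond order 0.04), C9-C3 is 2.55 Å long (0.06), N7-H7 is 1.03 Å long (0.87).

Where does the transition state lie? The transition state comes at 36% of the stretch of the path in which the bonds change. The climb to it comes out as a 38.8 kcal/mol barrier in electronic energy above the complex of the two partners at B3LYP-D3(BJ)/def2-SVP in the gas phase. Beside it stands a 44.5 kcal/mol barrier in electronic energy above the complex of the two partners at ωB97M-V/def2-TZVP//B3LYP-D3(BJ)/def2-SVP in the gas phase. The blind forecast of 38.0 kcal/mol for the barrier in electronic energy above the complex of the two partners at B3LYP-D3(BJ)/def2-SVP in the gas phase was 0.8 kcal/mol too low, which counts as a hit. On its place along the path, the blind forecast that the transition state would be late does not hold: judged by how far the bond changes have come, the transition state is central.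

Do the bonds change together or one after the other? N7-H7 is half changed at 35% of the stretch of the path in which the bonds change; C8-H7 is half changed at 36% of that stretch; C9-C3 is half changed at 46% of that stretch. The blind forecast that N7-H7 would change before C9-C3 along the path has the numbers leaning in its favour: they put N7-H7 ahead, though not by enough on every measure for a firm call. As for the shape of the path, the forecast that the path would run in one stage holds: the path runs in one stage.

The account returns to C8-H7, C9-C3 and N7-H7 once more. 97% into the stretch of the path in which the bonds change, the electronic energy at B3LYP-D3(BJ)/def2-SVP in the gas phase stands at 9.1 kcal/mol above the complex of the two partners; C8-H7 is 1.10 Å long (bond order 0.92), C9-C3 is 1.76 Å long (0.86), N7-H7 is 1.96 Å long (0.04). At 97% of that stretch the path is not yet at its end: the energy there lies 16.6 kcal/mol above the minimum at the product end of the path. The calculation finds a reaction energy in electronic energy between the minima at the two ends of the path at B3LYP-D3(BJ)/def2-SVP in the gas phase that comes to -7.5 kcal/mol.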